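What can be said about the barrier of a ring closure before anything is computed for the molecule itself? The drawings come first. The reactant `C/[C:8](N)=[CH:7]\C[N:9]=[C:6]=O` is an open chain. C8 carries a methyl group and an amino group and is drawn with a double bond to C7. C7 is linked through a methylene group to N9, and N9 is drawn with a double bond to C6, which in turn is double-bonded to oxygen. The product `C[C:8]1(N)[C:6](=O)[N:9]2C[CH:7]21` is bicyclic. Two bonds form: C8-C6 closes, and C7-N9 closes as well. In the drawings C8-C7 drops to a single bond, and N9-C6 drops to a single bond, while the oxygen stays double-bonded to C6. The four labelled atoms C8, C6, N9 and C7 make up a four-membered ring in the product, and N9, C7 and the methylene carbon make up a three-membered ring fused to it along C7-N9.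

With the bond changes fixed, the reaction can be sorted among relatives that have been treated before. What makes these reactions one class: C8-C6 and C7-N9 form, and C8-C7 and N9-C6 change their bond order; one reactant molecule; the RGD1 data set, computed anew at B3LYP-D3(BJ)/def2-SVP. Nothing else is shared by rule. The numbers of the class are counted over the 37 reactions of this class from the RGD1 data set that we have computed anew, each with a path of our own that joins its two ends. An energy needs a convention before it is quoted: unless something else is named, an energy here is an electronic energy at ωB97M-V/def2-TZVP on geometries from B3LYP-D3(BJ)/def2-SVP in the gas phase, and a barrier is counted from the minimum at the reactant end of the path. How high do the barriers of this set lie? The anchor is a median barrier of the class of 75.4 kcal/mol in electronic energy above the minimum at the reactant end of the path. Toward the upper end of the spread stands a 90th-percentile barrier of the class of 99.3 kcal/mol.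

How does such a number serve for the present chain? For this molecule, the class card's estimate of 75.4 kcal/mol for the barrier in electronic energy above the minimum at the reactant end of the path at ωB97M-V/def2-TZVP//B3LYP-D3(BJ)/def2-SVP in the gas phase, made without this reaction, came out 17.9 kcal/mol too high. How reliable is the procedure across the set? The count over the set yields a mean absolute error of 14.7 kcal/mol for the card's own estimate of the barrier in electronic energy (the median of the other members), each member left out in turn.

The estimate is a statistic and the saddle point search is a separate matter. For the closure of this molecule the calculation finds a barrier of 57.5 kcal/mol in electronic energy above the minimum at the reactant end of the path at ωB97M-V/def2-TZVP//B3LYP-D3(BJ)/def2-SVP in the gas phase. Between the open chain and the bicycle lies a reaction energy of 32.3 kcal/mol in electronic energy between the minima at the two ends of the path at ωB97M-V/def2-TZVP//B3LYP-D3(BJ)/def2-SVP in the gas phase.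

The same approach can be tried on the geometry. Where do the two forming bonds stand at the saddle points of the set? For the carbon-carbon contact the statistics show a median C8-C6 length of 1.68 Å at the transition states of the class, framed by a 10th-percentile C8-C6 length of 1.50 Å and a 90th-percentile C8-C6 length of 1.90 Å. For the carbon-nitrogen contact they show a median C7-N9 length of 2.06 Å. Transferred to this molecule, the class card's estimate of 1.66 Å for C8-C6 at the transition state, made without this reaction, came out 0.05 Å too short, and the class card's estimate of 2.07 Å for C7-N9 at the transition state, made without this reaction, came out 0.02 Å too long. The optimised saddle point, whose reacting atoms form a ring of four atoms, has 1.71 Å for C8-C6 and 2.05 Å for C7-N9 at the transition state. Which of the two new bonds has come further there, and where along the path does the saddle point lie? For the wording, by bond order is meant the Wiberg bond order in the IAO basis, at B3LYP-D3(BJ)/def2-SVP. On that measure C8-C6 is further along than C7-N9 at the transition state, and the saddle point is central.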